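Groups first, straight off the drawing: `O=c1o[cH:9][cH:4][cH:6][cH:3]1.C[C:8]([N+](=O)[O-])=[CH2:5]>>C[C@@:8]1([N+](=O)[O-])[C@H:9]2OC(=O)[C@H:3]([CH:6]=[CH:4]2)[CH2:5]1`. The pyrone ring has six atoms: a carbonyl carbon, a ring oxygen and four carbons that each carry one hydrogen. Going round from the ring oxygen, the four carbons run C9, C4, C6, C3. C9 is bonded to the ring oxygen, and C3 stands next to the carbonyl carbon. The other partner has C8 carrying a methyl group and the nitro group, with plus and minus formal charges inside that group; C8 is joined to C5, a methylene end with two hydrogens and no other substituent.

The pairing is set by the labels. C3 takes C5, and C9 takes C8. So the methylene end lands on the carbon beside the carbonyl group, and the carbon with the nitro group lands on the carbon with the ring oxygen. Two bonds form, C3-C5 and C9-C8, and none breaks as drawn. In the product as drawn, C9 and C3 are linked by three bridges of two atoms each: the ring oxygen with the carbonyl carbon, C4 with C6, and C8 with C5. The step drawn here, read from left to right, is a Diels-Alder reaction of a 2-pyrone with an alkene.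

For later, by bond order is meant the Wiberg bond order in the IAO basis. As drawn, C6-C4 rises to a double bond. C3-C6 drops to a single bond, C4-C9 drops to a single bond, and C5-C8 drops to a single bond.

What follows is electronic energy at B3LYP-D3(BJ)/def2-SVP in the gas phase wherever nothing else is named, with each barrier counted from the complex of the two partners. The atoms to keep an eye on are the pairs C3 with C5 and C9 with C8. Once 2% of the stretch of the path in which the bonds change lies behind, the electronic energy at B3LYP-D3(BJ)/def2-SVP in the gas phase has come to 7.9 kcal/mol above the complex of the two partners; C3-C5 measures 2.61 Å (bond order 0.07), C9-C8 measures 2.77 Å (0.04).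

Where does the transition state lie? The transition state comes at 49% of the stretch of the path in which the bonds change.

How high is the barrier? The climb comes out as a barrier of 21.0 kcal/mol at B3LYP-D3(BJ)/def2-SVP in the gas phase, in electronic energy, above the complex of the two partners. Beside it stands a barrier of 23.8 kcal/mol at ωB97M-V/def2-TZVP//B3LYP-D3(BJ)/def2-SVP in the gas phase, in electronic energy, above the complex of the two partners.

How far have the two forming bonds come at the transition state? The two forming bonds have made 40% of their change in bond order at the transition state, on average: by that measure (under 40% early, over 60% late) it is central; where it lies on the way, in per cent of the stretch, is another measure. The path has a single stage.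

Now C3-C5 and C9-C8 once more. Once 96% of the stretch of the path in which the bonds change lies behind, the electronic energy at B3LYP-D3(BJ)/def2-SVP in the gas phase has come to 8.0 kcal/mol below the complex of the two partners; C3-C5 measures 1.62 Å (bond order 0.92), C9-C8 measures 1.74 Å (0.84). At 96% of that stretch the path is not yet at its end: the energy there lies 9.0 kcal/mol above the minimum at the product end of the path. The calculation gives a reaction energy of -17.0 kcal/mol at B3LYP-D3(BJ)/def2-SVP in the gas phase, in electronic energy, between the minima at the two ends of the path. With the geometries unchanged, a better level, ωB97M-V/def2-TZVP, gives this step a reaction energy of -24.5 kcal/mol.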